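`O=[C:7]([N:5]=[N+:8]=[N-:9])[C:1]1(c2cc(F)cc(F)c2)CC1`

One bond has to be made and two have to be broken: C1-N5 forms, C1-C7 breaks and N5-N8 breaks, all in the same step, while C7-N5 rises to a double bond and N8-N9 rises to a triple bond. With labels on the reacting atoms, the whole change is written `O=[C:7]([N:5]=[N+:8]=[N-:9])[C:1]1(c2cc(F)cc(F)c2)CC1>>[N:9]#[N:8].O=[C:7]=[N:5][C:1]1(c2cc(F)cc(F)c2)CC1`. The reactant is `[N-]=[N+]=NC(=O)C1(c2cc(F)cc(F)c2)CC1`, which in labelled form reads `O=[C:7]([N:5]=[N+:8]=[N-:9])[C:1]1(c2cc(F)cc(F)c2)CC1`. Its carbonyl carbon, C7, is bonded to three atoms: the carbonyl oxygen, the azide nitrogen N5 and the ring carbon C1. The azide group is a chain of three nitrogen atoms, N5, N8 and N9, drawn with a formal positive charge on N8 and a formal negative charge on N9.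

The carbocycle of the reactant is a cyclopropane, a ring of three carbon atoms. C1 is one member of that ring, and the other two members are methylene groups. C1 also bears a phenyl ring with two fluorine atoms, each meta to the point of attachment. C1 therefore has four carbon neighbours and carries no hydrogen.

Two molecules leave the step. One is `[N:9]#[N:8]`, dinitrogen, built from N8 and N9. The other is `O=[C:7]=[N:5][C:1]1(c2cc(F)cc(F)c2)CC1`, an isocyanate, in which N5 stands between C1 and C7, and C7 is bonded only to N5 and the oxygen. The carbonyl oxygen stays on C7. The cyclopropane ring and the difluorophenyl group both stay on C1, and neither ring has a bond on the list of changes. The neighbours of C1 differ in one position only: the carbon C7 of the reactant is replaced by the nitrogen N5 of the product. As drawn, the product molecules carry no formal charges.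

For this reaction's class there is a card, counted over 58 reactions that we computed ourselves; as drawn, each is a Curtius rearrangement, and each has a path that joins its two ends; all of them start from an acyl azide in which a tertiary carbon shifts (Curtius). Energies are electronic energies at ωB97M-V/def2-TZVP//B3LYP-D3(BJ)/def2-SVP in the gas phase; a barrier counts from the minimum at the reactant end of the path. The card's median barrier is 29.3 kcal/mol, and eight of ten of its barriers lie between 28.1 kcal/mol and 31.1 kcal/mol. The card's test on itself: each member is left out in turn and given the median of the others; the mean absolute error is 1.0 kcal/mol, and 95% of the estimates lie within two kcal/mol. Made without this reaction, the estimate is 29.3 kcal/mol. The barrier from the calculation itself is 29.7 kcal/mol. Against the card's middle eight tenths this barrier lies inside the span. At 0.4 kcal/mol too low, the estimate's miss is smaller than the card's mean error of 1.0 kcal/mol. At the saddle point, for C1-N5 the card's middle eight tenths run from 2.16 Å to 2.27 Å, the card's estimate is 2.23 Å, the calculated length 2.16 Å; for C1-C7 the card's middle eight tenths run from 1.57 Å to 1.67 Å, the card's estimate is 1.63 Å, the calculated length 1.58 Å; for N5-N8 the card's middle eight tenths run from 1.77 Å to 1.81 Å, the card's estimate is 1.79 Å, the calculated length 1.78 Å. By how far its bonds have changed, this is an early transition state.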